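Peracid epoxidation of two alkenes, notes for later. In the alkene `[CH2:3]=[C:8](C)C(F)F`, C8 carries a methyl group and a difluoromethyl group, and C3 is a bare methylene end. In `[CH2:3]=[C:8](C)c1c(F)c(F)c(F)c(F)c1F` the methyl group stays and a pentafluorophenyl group stands on C8 in place of the difluoromethyl group. Both meet the peracid `CC(=O)OO`, and the labelled reaction of the difluoromethyl member is `C[C:8](C(F)F)=[CH2:3].C[C:5](=[O:4])[O:1][OH:2]>>C[C@@:8]1(C(F)F)[CH2:3][O:2]1.C[C:5]([OH:4])=[O:1]`.

Reading the drawing: C3-O2 and C8-O2 form, so O2 ends up bridging the two alkene carbons. H2-O4 forms while O2-H2 and O2-O1 break. C3-C8 drops to a single bond, O1-C5 rises to a double bond and C5-O4 drops to a single bond. The changed group stands directly on C8, an atom that gains a bond.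

The forecaster reasoned that the oxygen transfer would be electrophilic in character. Both groups should withdraw electrons from the double bond. The forecaster expected partial positive charge to sit mostly on C8. The forecaster argued that the difluoromethyl group would give nothing back by conjugation. The forecaster thought that the fluorinated ring could delocalize a little of that charge. It expected the twist from the ortho fluorines to weaken that conjugation. The forecaster expected the pentafluorophenyl member to have the lower barrier, and it guessed a value for the gap.

Energies are given in electronic energy at ωB97M-V/def2-TZVP//B3LYP-D3(BJ)/def2-SVP in the gas phase and a barrier is counted from the separated molecules, unless something else is named. On the order of the two barriers: the blind forecast that the pentafluorophenyl member would have the lower barrier holds: the barrier in electronic energy above the separated molecules at ωB97M-V/def2-TZVP//B3LYP-D3(BJ)/def2-SVP in the gas phase for the difluoromethyl member, 25.8 kcal/mol, is higher than that for the pentafluorophenyl member, 24.5 kcal/mol. The blind forecast of 1.5 kcal/mol for the gap by which the pentafluorophenyl member would lie below the other, both barriers taken in electronic energy above the separated molecules at ωB97M-V/def2-TZVP//B3LYP-D3(BJ)/def2-SVP in the gas phase, came out 0.2 kcal/mol too large, which counts as a hit.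

Side by side, the barrier in electronic energy above the separated molecules at ωB97M-V/def2-TZVP//B3LYP-D3(BJ)/def2-SVP in the gas phase of the difluoromethyl member lies 1.3 kcal/mol above that of the pentafluorophenyl member. Beside that stands the other pair of barriers: the barrier in electronic energy above the separated molecules at B3LYP-D3(BJ)/def2-SVP in the gas phase for the pentafluorophenyl member, 12.5 kcal/mol, is lower than that for the difluoromethyl member, 14.2 kcal/mol.

Now the transition states. A note for later: by bond order is meant the Wiberg bond order in the IAO basis, by charge the IAO charge, at B3LYP-D3(BJ)/def2-SVP. The group sits on C8, and C8-O2 is the bond to ask about next. C8-O2 at the transition state of the difluoromethyl member, 2.05 Å, is shorter than that bond at the transition state of the pentafluorophenyl member, 2.17 Å. Then the methylene end: C3-O2 at the transition state of the difluoromethyl member, 2.03 Å, is longer than that bond at the transition state of the pentafluorophenyl member, 1.95 Å. Within the difluoromethyl member, C3-O2 at the transition state of the difluoromethyl member, 2.03 Å, and C8-O2, 2.05 Å, are about the same. Within the pentafluorophenyl member, C8-O2 at the transition state of the pentafluorophenyl member, 2.17 Å, is longer than C3-O2, 1.95 Å.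

Then the proton, on its way from O2 to O4. H2-O4 at the transition state of the difluoromethyl member, 1.55 Å, is longer than O2-H2, 1.03 Å, and H2-O4 and O2-H2 are about equally far along at the transition state of the difluoromethyl member. H2-O4 at the transition state of the pentafluorophenyl member, 1.58 Å, is longer than O2-H2, 1.02 Å, and H2-O4 and O2-H2 are about equally far along at the transition state of the pentafluorophenyl member. Against the proton's transfer, at the transition state of the difluoromethyl member, O2-O1 is further along than H2-O4. The same question for the other member: at the transition state of the pentafluorophenyl member, O2-O1 is further along than H2-O4.

The two members are about the same in the O2-H2 distance, the O2-O1 distance, the charge on C3, the charge on C8, the charge on O2, the charge on H2, the charge on O1 and the charge on O4, all at the transition state. The transition state is early in both members. At the far end of the step, the reaction energy in electronic energy between the separate, relaxed molecules of the two sides at ωB97M-V/def2-TZVP//B3LYP-D3(BJ)/def2-SVP in the gas phase for the pentafluorophenyl member, -49.9 kcal/mol, and that for the difluoromethyl member, -50.1 kcal/mol, are about the same.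

Does the barrier go along with the C8-O2 distance at the transition state here?

In this pair the lower barrier in electronic energy above the separated molecules at ωB97M-V/def2-TZVP//B3LYP-D3(BJ)/def2-SVP in the gas phase goes with the longer C8-O2 distance at the transition state.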